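Question: for the reaction `CC[S-:2].CO[CH2:5][Br:1]>>CC[S:2][CH2:5]OC.[Br-:1]`, follow the path from the reactant end to the product end and state where the transition state lies and how high the barrier is.

Two bonds change. S2-C5 forms and C5-Br1 breaks. The sulfur S2 belongs to `CC[S-]`, where it carries the formal negative charge and is bonded to an ethyl group. The carbon C5 is the methylene carbon of `CO[CH2:5][Br:1]`; it is bonded to Br1 on one side and to the oxygen of a methoxy group on the other. In the products, `CC[S:2][CH2:5]OC` holds C5 between sulfur and oxygen, and the formal negative charge stands on `[Br-]`. No other bond of the drawn structures is touched, and the number of charged species is the same on both sides of the arrow.

Three things are open. Does the exchange at C5 pass through one stage or through several? Where on the path does the transition state lie? How high is the barrier?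

Two conventions are needed for the answer. For the bonds, by bond order is meant the Wiberg bond order in the IAO basis, by charge the IAO charge. For the energies, energies are given in electronic energy at B3LYP-D3(BJ)/ma-def2-SVP (with p functions on hydrogen) in a conductor-like polarizable continuum model of acetonitrile, unless something else is named, and a barrier is counted from the complex of the two partners; the geometries were optimised in that medium too.

On the shape of the path, the calculation finds that along the path the bonds change in one stage.

The place to look at the reactant end is C5 and its two partners, S2 on the one hand and Br1 on the other. There, at 1% of the stretch of the path in which the bonds change the electronic energy at B3LYP-D3(BJ)/ma-def2-SVP (with p functions on hydrogen) in a conductor-like polarizable continuum model of acetonitrile is 1.5 kcal/mol above the complex of the two partners, with S2-C5 at 3.36 Å (bond order 0.05), C5-Br1 at 2.15 Å (0.75).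

The next thing to settle is the top of the energy profile. In the computed path, the transition state lies at 24% of the stretch of the path in which the bonds change. The same two distances at C5 are worth reading at this place: at 24% of the stretch of the path in which the bonds change the electronic energy at B3LYP-D3(BJ)/ma-def2-SVP (with p functions on hydrogen) in a conductor-like polarizable continuum model of acetonitrile is 2.4 kcal/mol above the complex of the two partners, with S2-C5 at 3.08 Å (bond order 0.14), C5-Br1 at 2.38 Å (0.52). As to its character, judged by how far the bond changes have come, the transition state is early.

How do the two bonds stand along the stretch? For the bond to sulfur, S2-C5 reaches half of its change at 58% of the stretch of the path in which the bonds change. For the bond to bromine, C5-Br1 reaches half of its change at 32% of that stretch.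

Beyond the top, the thing to look at is again C5, now with the question of how the sulfur and the bromine stand toward the product end. The optimised path shows that at 76% of the stretch of the path in which the bonds change the electronic energy at B3LYP-D3(BJ)/ma-def2-SVP (with p functions on hydrogen) in a conductor-like polarizable continuum model of acetonitrile is 12.8 kcal/mol below the complex of the two partners, with S2-C5 at 2.32 Å (bond order 0.71), C5-Br1 at 3.01 Å (0.05).

What remains is the barrier itself. The path's own level yields a barrier in electronic energy above the complex of the two partners at B3LYP-D3(BJ)/ma-def2-SVP (with p functions on hydrogen) in a conductor-like polarizable continuum model of acetonitrile that comes to 2.4 kcal/mol. A single-point energy on the same geometries yields a barrier in electronic energy above the complex of the two partners at ωB97M-V/def2-TZVP//B3LYP-D3(BJ)/ma-def2-SVP (with p functions on hydrogen) in a conductor-like polarizable continuum model of acetonitrile that comes to 4.7 kcal/mol.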